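`C[N+:1](=[CH2:8])[N-:6]C(=O)C(F)(F)F.C/[CH:3]=[CH:5]\OC(F)(F)F`

Question: what does the group on C5 do to the barrier and the transition state of this cycloaddition, when a trifluoromethoxy group is exchanged for a cyanomethyl group?

The trifluoromethoxy member is drawn as `C[N+:1](=[CH2:8])[N-:6]C(=O)C(F)(F)F.C/[CH:3]=[CH:5]\OC(F)(F)F>>C[N:1]1[CH2:8][C@H:3](C)[C@H:5](OC(F)(F)F)[N:6]1C(=O)C(F)(F)F`. Both members share the dipole `[CH2:8]=[N+:1](C)[N-:6]C(=O)C(F)(F)F`, with a methyl group on N1, a trifluoroacetyl group on N6 and a methylene end at C8. The alkene `C/[CH:3]=[CH:5]\OC(F)(F)F` has a methyl group on C3 and an oxygen bonded directly to C5. The alkene of the other member, `C/[CH:3]=[CH:5]\CC#N`, has a methylene carbon bonded to C5, with the cyano group on that carbon. C8-C3 and N6-C5 form, and the group that varies stands on C5, an atom of a forming bond.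

The forecaster reasoned that the trifluoroacetyl group would pull electron density out of the dipole. It reasoned that such a dipole should pair best with an electron-rich alkene. The forecaster expected the oxygen on C5 to donate a lone pair into the double bond and to put electron density on C3. The forecaster thought the cyanomethyl group would act through induction alone and give a worse match. The forecaster concluded that electronic matching would decide and that the trifluoromethoxy member would have the lower barrier by a clear gap.

Unless something else is named, an energy here is an electronic energy at ωB97M-V/def2-TZVP on geometries from B3LYP-D3(BJ)/def2-SVP in the gas phase and a barrier is counted from the separated molecules. The blind forecast that the trifluoromethoxy member would have the lower barrier does not hold: the barrier in electronic energy above the separated molecules at ωB97M-V/def2-TZVP//B3LYP-D3(BJ)/def2-SVP in the gas phase for the trifluoromethoxy member, 14.1 kcal/mol, is higher than that for the cyanomethyl member, 9.8 kcal/mol. On the size of the difference, the blind forecast of 2.5 kcal/mol for the gap by which the trifluoromethoxy member would lie below the other, both barriers taken in electronic energy above the separated molecules at ωB97M-V/def2-TZVP//B3LYP-D3(BJ)/def2-SVP in the gas phase, came out 6.8 kcal/mol too large. Across the pair, the barrier in electronic energy above the separated molecules at ωB97M-V/def2-TZVP//B3LYP-D3(BJ)/def2-SVP in the gas phase of the trifluoromethoxy member lies 4.3 kcal/mol above that of the cyanomethyl member.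

Now the two transition states. By bond order is meant the Wiberg bond order in the IAO basis, by charge the IAO charge, at B3LYP-D3(BJ)/def2-SVP. The transition state is early in both members, and the two members are about the same in the mean share of their change in bond order that the two forming bonds have made, the charge on C8, the charge on N6 and the charge on C3, all at the transition state. Take the bond at the varied carbon in the trifluoromethoxy member: at the transition state of the trifluoromethoxy member, N6-C5 is less advanced than C8-C3. On the atom that carries the varied group, the charge on C5 at the transition state of the cyanomethyl member, -0.07 e, is more negative than that at the transition state of the trifluoromethoxy member, 0.09 e. As for how evenly the two new bonds develop, the synchronicity at the transition state of the trifluoromethoxy member, 0.71, is smaller than that at the transition state of the cyanomethyl member, 0.78. At the end of the step, the reaction energy in electronic energy between the separate, relaxed molecules of the two sides at ωB97M-V/def2-TZVP//B3LYP-D3(BJ)/def2-SVP in the gas phase for the cyanomethyl member, -46.4 kcal/mol, and that for the trifluoromethoxy member, -47.0 kcal/mol, are about the same. Last come the energies from the method of the geometries: the barrier in electronic energy above the separated molecules at B3LYP-D3(BJ)/def2-SVP in the gas phase for the cyanomethyl member, 2.3 kcal/mol, is lower than that for the trifluoromethoxy member, 7.0 kcal/mol.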